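`[H]/N=[C:7](/C)[C:6](C)=[C:2](N)[NH2:5]`

A: Start with the ring of reacting atoms at the saddle point. It has four members: C2, C6, C7 and N5. The step is `[H]/N=[C:7](/C)[C:6](C)=[C:2](N)[NH2:5]>>C[C:6]#[C:2]N.[H]/N=[C:7](/C)[NH2:5]`.

B: Read me the connections in the reactant `[H]/N=[C:7](/C)[C:6](C)=[C:2](N)[NH2:5]`.

A: C7 is the imine carbon and carries a methyl group. It is bonded to C6, which also carries a methyl group. C6 is double-bonded to C2, and C2 holds two amino groups, one of them N5.

B: And the bonds that change?

A: C7-N5 forms. C6-C7 breaks, and C2-N5 breaks. Two fragments result: `C[C:6]#[C:2]N`, which keeps C6, C2 and the other amino group, and `[H]/N=[C:7](/C)[NH2:5]`, in which N5 now stands on C7.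

B: In the drawn structures the double bond between C2 and C6 is a triple bond in the product. So an amino group moves from one carbon to another while the carbon chain is cut. How high is the barrier of such a step? And how does the number depend on the level at which the energy is taken?

A: The convention comes before any energy: the level is B3LYP-D3(BJ)/def2-SVP in the gas phase and the energies are given in electronic energy, unless something else is named; a barrier is counted from the minimum at the reactant end of the path. The other levels are single points on the structures optimised there.

B: Then the barriers, one level after another.

A: For this amino shift, with the saddle point and the minima on both sides kept as optimised at B3LYP-D3(BJ)/def2-SVP, the barrier in electronic energy above the minimum at the reactant end of the path in the gas phase comes to 85.1 kcal/mol at B3LYP-D3(BJ)/def2-SVP, 85.0 kcal/mol at B3LYP/def2-SVP and 86.3 kcal/mol at ωB97M-V/def2-TZVP.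

B: What about the reaction energies, in the same order of levels?

A: At the level of the optimisation the fragmentation has a reaction energy of 31.4 kcal/mol in electronic energy between the minima at the two ends of the path at B3LYP-D3(BJ)/def2-SVP in the gas phase. The next level gives a reaction energy of 29.2 kcal/mol in electronic energy between the minima at the two ends of the path at B3LYP/def2-SVP//B3LYP-D3(BJ)/def2-SVP in the gas phase. The third entry for the two fragments is a reaction energy of 30.7 kcal/mol in electronic energy between the minima at the two ends of the path at ωB97M-V/def2-TZVP//B3LYP-D3(BJ)/def2-SVP in the gas phase.

B: Now the shifts of the barrier against the level of the geometry. Which comes up when the same saddle point is taken at the second level?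

A: For that pair, in electronic energy in the gas phase, the change from B3LYP-D3(BJ)/def2-SVP to B3LYP/def2-SVP//B3LYP-D3(BJ)/def2-SVP moves the barrier, counted from the minimum at the reactant end of the path, by 0.1 kcal/mol, which counts as about the same.

B: And for the third level?

A: There, in electronic energy in the gas phase, the change from B3LYP-D3(BJ)/def2-SVP to ωB97M-V/def2-TZVP//B3LYP-D3(BJ)/def2-SVP raises the barrier, counted from the minimum at the reactant end of the path, by 1.2 kcal/mol.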